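Question: how high is the barrier for closing `[H]/[N:5]=[C:1](/C)[CH:6]=[C:3]=O` to `C[C@@]12N[C@@H]1C2=O`, and by how much does that number move when the level of theory is changed while the geometries are kept?

At the saddle point the reacting atoms form a ring of four atoms: C1, C3, C6 and N5. The labelled reaction is `[H]/[N:5]=[C:1](/C)[CH:6]=[C:3]=O>>C[C@:1]12[C:3](=O)[C@H:6]1[NH:5]2`. In the reactant C1 carries a methyl group, is doubly bonded to N5 and is singly bonded to C6. C6 carries one hydrogen and is doubly bonded to C3, and C3 is doubly bonded to oxygen. Two new bonds appear in the product. C1-C3 forms, joining the imine carbon to the carbonyl carbon across C6. C6-N5 forms, joining the nitrogen to the carbon next to its own. The double bond C6-C3 drops to a single bond, and so does C1-N5. In the product C1, C6 and C3 make one ring of three atoms, and C1, C6 and N5 make another, with C1 and C6 belonging to both.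

The saddle point and the minima on both sides were optimised at B3LYP-D3(BJ)/def2-SVP; every other level is a single point on those same geometries. As for the convention, energies are given in electronic energy at B3LYP-D3(BJ)/def2-SVP in the gas phase, unless something else is named, and a barrier is counted from the minimum at the reactant end of the path. How high is the climb at the geometry's own level? The calculation gives a 79.6 kcal/mol barrier in electronic energy above the minimum at the reactant end of the path at B3LYP-D3(BJ)/def2-SVP in the gas phase. Where does the product end lie? The calculation gives a reaction energy of 45.3 kcal/mol in electronic energy between the minima at the two ends of the path at B3LYP-D3(BJ)/def2-SVP in the gas phase.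

What happens when the dispersion correction is left off and functional and basis set stay? For this saddle point, going from B3LYP-D3(BJ)/def2-SVP to B3LYP/def2-SVP//B3LYP-D3(BJ)/def2-SVP, in electronic energy in the gas phase, moves the barrier, counted from the minimum at the reactant end of the path, by 0.2 kcal/mol, which counts as about the same. The product end then comes out with a reaction energy of 44.7 kcal/mol in electronic energy between the minima at the two ends of the path at B3LYP/def2-SVP//B3LYP-D3(BJ)/def2-SVP in the gas phase.

Next come another functional and another basis set. Here, going from B3LYP-D3(BJ)/def2-SVP to M06-2X/def2-TZVP//B3LYP-D3(BJ)/def2-SVP, in electronic energy in the gas phase, moves the barrier, counted from the minimum at the reactant end of the path, by 0.9 kcal/mol, which counts as about the same. The calculation gives a reaction energy of 40.2 kcal/mol in electronic energy between the minima at the two ends of the path at M06-2X/def2-TZVP//B3LYP-D3(BJ)/def2-SVP in the gas phase.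

The third functional uses that same basis set. In this case, going from B3LYP-D3(BJ)/def2-SVP to ωB97M-V/def2-TZVP//B3LYP-D3(BJ)/def2-SVP, in electronic energy in the gas phase, moves the barrier, counted from the minimum at the reactant end of the path, by 0.4 kcal/mol, which counts as about the same. For the product end the calculation gives a reaction energy of 43.0 kcal/mol in electronic energy between the minima at the two ends of the path at ωB97M-V/def2-TZVP//B3LYP-D3(BJ)/def2-SVP in the gas phase.

What do the four barriers look like side by side? According to the calculation, with the saddle point and the minima on both sides kept as optimised at B3LYP-D3(BJ)/def2-SVP, the barrier in electronic energy above the minimum at the reactant end of the path in the gas phase comes to 79.4 kcal/mol at B3LYP/def2-SVP, 78.6 kcal/mol at M06-2X/def2-TZVP, 79.2 kcal/mol at ωB97M-V/def2-TZVP and 79.6 kcal/mol at B3LYP-D3(BJ)/def2-SVP.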